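`C/[N:2]=[C:1](C)/[CH:9]=[CH:8]\N`

One new bond has to be made in this step, C8-N2, and nothing is broken outright. In the open chain `C/[N:2]=[C:1](C)/[CH:9]=[CH:8]\N`, N2 is doubly bonded to C1, C1 is singly bonded to C9, and C9 is doubly bonded to C8, which carries the amino group. In the product `C[N:2]1[C@@H:8](N)[CH:9]=[C:1]1C`, N2 is joined to C8, so a ring closes. The drawn structures then require three adjustments along the chain. C9-C8 drops to a single bond. C1-C9 rises to a double bond. C1-N2 drops to a single bond. N2 keeps its methyl group and C1 keeps its own, and C8 becomes a stereocentre. At the saddle point the reacting atoms C1, N2, C8 and C9 form a ring of four atoms.

The saddle point and the minima on either side of it were optimised at B3LYP-D3(BJ)/def2-SVP in the gas phase; the other two levels discussed below are single points on those structures. This case therefore allows a narrow set of questions. How high is the climb from the open chain to the saddle point? By how much does that number move when the level is exchanged while the structures are kept? And does the energy difference between the two ends of the path move as well? A convention is needed for what comes next: energies are given in electronic energy at B3LYP-D3(BJ)/def2-SVP in the gas phase, unless something else is named, and a barrier is counted from the minimum at the reactant end of the path.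

The shifts are taken up ahead of the absolute values. For the level nearest in name to that of the geometries, the calculation gives this result: going from B3LYP-D3(BJ)/def2-SVP to B3LYP/def2-SVP//B3LYP-D3(BJ)/def2-SVP, in electronic energy in the gas phase, moves the barrier, counted from the minimum at the reactant end of the path, by 0.2 kcal/mol, which counts as about the same. For the remaining level, going from B3LYP-D3(BJ)/def2-SVP to M06-2X/def2-TZVP//B3LYP-D3(BJ)/def2-SVP, in electronic energy in the gas phase, raises the barrier, counted from the minimum at the reactant end of the path, by 1.3 kcal/mol.

As for the barriers themselves, in that order of levels, the calculation finds that, keeping the structures of the saddle point and of the minima on both sides as B3LYP-D3(BJ)/def2-SVP gave them, the barrier in electronic energy above the minimum at the reactant end of the path in the gas phase is 52.0 kcal/mol at B3LYP-D3(BJ)/def2-SVP, 52.2 kcal/mol at B3LYP/def2-SVP and 53.3 kcal/mol at M06-2X/def2-TZVP.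

The reaction energies form a separate matter, again read between minima kept as optimised. The calculation gives a reaction energy of 29.2 kcal/mol in electronic energy between the minima at the two ends of the path at B3LYP-D3(BJ)/def2-SVP in the gas phase. Next comes a reaction energy of 29.2 kcal/mol in electronic energy between the minima at the two ends of the path at B3LYP/def2-SVP//B3LYP-D3(BJ)/def2-SVP in the gas phase. The third value obtained for this ring closure is a reaction energy of 24.8 kcal/mol in electronic energy between the minima at the two ends of the path at M06-2X/def2-TZVP//B3LYP-D3(BJ)/def2-SVP in the gas phase.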